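Let us read the step straight off the drawing, `[H]/N=[CH:8]\[C@@H:9]1C[C-:2](C)[O+:1]=[N:4]1>>[H]/N=[CH:8]\[C:2]1(C)C[CH:9]=[N:4][O:1]1`. Look at the reactant, `[H]/N=[CH:8]\[C@@H:9]1C[C-:2](C)[O+:1]=[N:4]1`. You see a five-membered ring that holds O1, N4, C9, one methylene carbon and C2. What sits on the reacting atoms? C2 carries a methyl group and a formal negative charge, and its ring neighbour O1 carries the formal positive charge and is drawn with a double bond to N4. C9, on the other side of N4, carries one hydrogen and the imine carbon C8, which is itself doubly bonded to a nitrogen that bears a hydrogen.

Now look at the product, `[H]/N=[CH:8]\[C:2]1(C)C[CH:9]=[N:4][O:1]1`. Where has the imine group gone? It stands on C2, next to the methyl group, and the formal charges are gone. In bonds, C2-C8 forms and C8-C9 breaks, so the imine group moves across the ring from one carbon to another. C9-N4, drawn single in the reactant, rises to a double bond, and O1-N4 drops to a single bond. At the saddle point the reacting atoms form a ring of four atoms. The saddle point and the minima on both sides of it were optimised at B3LYP-D3(BJ)/def2-SVP, and every other level named below is a single point on those geometries.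

What is open, then? How high is the climb for this migration? And how much does that number move when you keep the geometries and change the level?

You need a convention before any energy: what follows is electronic energy at B3LYP-D3(BJ)/def2-SVP in the gas phase wherever nothing else is named, with each barrier counted from the minimum at the reactant end of the path.

Start with the shifts. What does the dispersion term do here? The calculation gives a direct reply: at B3LYP-D3(BJ)/def2-SVP, in electronic energy, the D3(BJ) dispersion term moves the barrier, counted from the minimum at the reactant end of the path, by 0.6 kcal/mol, which counts as about the same. And what of the step to the level with another name and another basis set? Here the calculation finds that going from B3LYP-D3(BJ)/def2-SVP to ωB97M-V/def2-TZVP//B3LYP-D3(BJ)/def2-SVP, in electronic energy in the gas phase, lowers the barrier, counted from the minimum at the reactant end of the path, by 1.2 kcal/mol.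

Now you can take the barriers themselves, level after level, and the calculation finds that with the saddle point and the minima on both sides kept as optimised at B3LYP-D3(BJ)/def2-SVP, the barrier in electronic energy above the minimum at the reactant end of the path in the gas phase comes to 20.3 kcal/mol at B3LYP-D3(BJ)/def2-SVP, 20.9 kcal/mol at B3LYP/def2-SVP, 19.3 kcal/mol at M06-2X/def2-TZVP and 19.1 kcal/mol at ωB97M-V/def2-TZVP.

One question remains for you: where does the product end of the path lie against the reactant end? For the geometry's own level the calculation gives a reaction energy in electronic energy between the minima at the two ends of the path at B3LYP-D3(BJ)/def2-SVP in the gas phase that comes to -41.5 kcal/mol. Leave the dispersion term out and you have a reaction energy in electronic energy between the minima at the two ends of the path at B3LYP/def2-SVP//B3LYP-D3(BJ)/def2-SVP in the gas phase that comes to -40.8 kcal/mol. Next in the row the calculation gives a reaction energy in electronic energy between the minima at the two ends of the path at M06-2X/def2-TZVP//B3LYP-D3(BJ)/def2-SVP in the gas phase that comes to -46.7 kcal/mol. The row closes with a reaction energy in electronic energy between the minima at the two ends of the path at ωB97M-V/def2-TZVP//B3LYP-D3(BJ)/def2-SVP in the gas phase that comes to -47.0 kcal/mol.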